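One bond to make and one to break: in `Fc1cccc(/[CH:1]=[CH:9]/[CH2:7][O:2][C:5](C(Cl)(Cl)Cl)=[NH:4])c1>>Fc1cccc([C@@H:1]([NH:4][C:5](C(Cl)(Cl)Cl)=[O:2])[CH:9]=[CH2:7])c1`, N4-C1 forms and O2-C7 breaks. The starting material is an imidate. C5 is its central carbon and carries a trichloromethyl group, a double bond to N4 and a single bond to O2. N4 bears one hydrogen. O2 links C5 to C7, a methylene carbon, and C7 is joined to C9. C9 and C1 make up the alkene, drawn trans, with one hydrogen on each. C1 is the end of the alkene that carries the benzene ring, and on this ring a fluorine stands meta to C1. In the same step, N4-C5 drops to a single bond and C5-O2 rises to a double bond. At the other end of the chain, C9-C1 drops to a single bond and C7-C9 rises to a double bond. At the saddle point the reacting atoms form a ring of six atoms, chair in shape. The product is an amide. Its new stereocentre is C1, which now bears N4, and C7 is now the methylene end of a terminal alkene.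

The numbers of 39 reactions of our own computing, each, as drawn, a [3,3]-sigmatropic rearrangement of an allylic imidate to an amide (the Overman type), stand together on a card (a summary in numbers, counted over reactions of one class) of this reaction's class; all of them start from an allyl trifluoroacetimidate with an (E) aryl or hetaryl group, or a (Z) aryl or hetaryl group on the far end carbon of the allyl part, or an allyl trichloroacetimidate with an (E) aryl or hetaryl group on the far end carbon of the allyl part; of each the card counts the path that passes through a chair-shaped saddle point. A barrier counts from the minimum at the reactant end of the path; all energies are electronic, at ωB97M-V/def2-TZVP//B3LYP-D3(BJ)/def2-SVP in the gas phase. 32.5 kcal/mol is the card's median barrier, and 28.1 kcal/mol to 35.8 kcal/mol holds eight of ten of its barriers. Tried on its own members, each left out in turn, the median of the others misses the calculated barrier by 3.2 kcal/mol on the mean; 10% of these estimates lie within two kcal/mol. For this reaction the estimate, the median of the other members, is 32.3 kcal/mol. This reaction's calculated barrier is 35.1 kcal/mol. Among the card's barriers this one lies inside the span that holds eight of ten. The estimate came out 2.8 kcal/mol too low, a miss about as large as the card's mean error of 3.2 kcal/mol. At the saddle point, N4-C1 spans 2.23 Å to 2.30 Å over the card's middle eight tenths, is estimated at 2.26 Å and calculated at 2.25 Å; O2-C7 spans 2.05 Å to 2.11 Å over the card's middle eight tenths, is estimated at 2.07 Å and calculated at 2.05 Å.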